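Question: how does `CNN(O)OC` fall apart into `CNC` and `O=NO`, where on the path does the transition state lie, and how high is the barrier?

Start with the drawn structure, `C[NH:5][N:4](O)[O:3][CH3:9]`. N4 carries three heteroatom neighbours: the hydroxyl oxygen, the methoxy oxygen O3 and the amino nitrogen N5. O3 bears the methyl carbon C9. N5 bears a hydrogen and a methyl group of its own. In the products C9 is attached to N5, so C9-N5 forms. C9-O3 breaks and N4-N5 breaks. N4-O3, drawn single in the reactant, rises to a double bond in the nitrous acid fragment. The reacting atoms C9, O3, N4 and N5 form a ring of four atoms at the transition state.

What would one expect from these structures alone? The forecaster reasoned that a methyl group passed between two atoms separated by only one ring atom could not be attacked from the back. It reasoned that a shift of a saturated carbon through so small a ring should be costly, and, mistakenly, that N5 would become nucleophilic only as its bond to N4 weakened; in fact N5 already has a nucleophilic lone pair in the reactant. The barrier was expected to reflect this cost despite a favourable overall energy. On sequence, the forecaster thought that the nitrogen-nitrogen bond would loosen first, and that this would lengthen the carbon-oxygen bond before N5 came close to C9. The carbon-oxygen bond should accordingly change before the carbon-nitrogen bond. The forecaster inferred that a nitrogen-nitrogen stretch followed by the methyl migration would give a path in two stages. The forecaster pictured the methyl partly detached and not yet rebonded at the top, so the transition state should be central.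

Now the path itself. Two conventions are needed: barriers are counted from the minimum at the reactant end of the path; unless something else is named they are given in electronic energy, in the gas phase, at B3LYP-D3(BJ)/def2-SVP; and by bond order is meant the Wiberg bond order in the IAO basis, by charge the IAO charge.

The place to look at is the top of the profile, where the methyl carbon stands between O3 and N5 and the nitrogen-nitrogen bond can be checked beside it: at 28% of the stretch of the path in which the bonds change the electronic energy at B3LYP-D3(BJ)/def2-SVP in the gas phase is 53.0 kcal/mol above the minimum at the reactant end of the path, with C9-N5 at 2.22 Å (bond order 0.38), C9-O3 at 2.27 Å (0.38), N4-N5 at 1.41 Å (0.99). The climb to this point is a 53.0 kcal/mol barrier in electronic energy above the minimum at the reactant end of the path at B3LYP-D3(BJ)/def2-SVP in the gas phase. A single-point energy on the same geometry gives a 60.4 kcal/mol barrier in electronic energy above the minimum at the reactant end of the path at ωB97M-V/def2-TZVP//B3LYP-D3(BJ)/def2-SVP in the gas phase. On the height: the blind forecast of 40.0 kcal/mol for the barrier in electronic energy above the minimum at the reactant end of the path at B3LYP-D3(BJ)/def2-SVP in the gas phase came out 13.0 kcal/mol too low. As to where the saddle point sits, the blind forecast that the transition state would be central does not hold: judged by how far the bond changes have come, the transition state is early.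

Beyond the top, the thing to watch is what remains of the link between the two nitrogen atoms once the methyl has found its new partner. The computed structures show that at 75% of the stretch of the path in which the bonds change the electronic energy at B3LYP-D3(BJ)/def2-SVP in the gas phase is 6.3 kcal/mol below the minimum at the reactant end of the path, with C9-N5 at 1.45 Å (bond order 1.01), C9-O3 at 2.68 Å (0.01), N4-N5 at 1.95 Å (0.39).

Do the bonds change one after the other? For the nitrogen-nitrogen bond the calculation is clear: along the path C9-O3 changes before N4-N5, and along the path N4-N5 lags behind C9-N5. So the guess that the nitrogen-nitrogen bond would loosen first does not hold. The blind forecast that the path would run in two stages does not hold: along the path the bonds change in one stage. For the two bonds to the migrating methyl carbon, the forecast that C9-O3 would change before C9-N5 along the path has the numbers leaning in its favour: the bond orders at the transition state put the breaking of C9-O3 ahead of the forming of C9-N5, though not by enough on every measure for a firm call.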